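`O=[C:9]1[O:4][C@@H:2]2[CH:11]=[CH:5][C@@:3]1(F)[CH:10]=[CH:8]2>>O=[C:9]=[O:4].F[c:3]1[cH:5][cH:11][cH:2][cH:8][cH:10]1`

`O=[C:9]1[O:4][C@@H:2]2[CH:11]=[CH:5][C@@:3]1(F)[CH:10]=[C:8]2C(F)F>>O=[C:9]=[O:4].FC(F)[c:8]1[cH:2][cH:11][cH:5][c:3](F)[cH:10]1`

Taken from left to right as drawn, the one reaction is a retro-Diels-Alder loss of carbon dioxide from the bicyclic adduct of a 2-pyrone and an alkyne and so is the other.

The single change between the two structures is the group on C8: a hydrogen atom in the hydrogen member, a difluoromethyl group in the difluoromethyl member. In each member the left-hand side is one bicyclic molecule with fluorine on C3. Its bridgehead atoms C2 and C3 are linked by three bridges: the lactone unit, with C9 bonded to C3 and O4 bonded to C2; the doubly bonded pair C5 and C11; and the doubly bonded pair C10 and C8. The right-hand side is two molecules: carbon dioxide, which holds C9 and O4, and a benzene ring of C2, C3, C5, C8, C10 and C11. C3-C9 and C2-O4 break, and no bond forms between atoms that were unbonded on the left-hand side. O4-C9 becomes a double bond. C3-C5, C3-C10, C11-C2 and C2-C8, single on the left-hand side, gain double-bond character in the ring; C5-C11 and C10-C8, double on the left-hand side, are bonds of the benzene ring on the right-hand side. On both sides the difluoromethyl group is bonded to C8, the atom next to C2, and C2 is an atom of the breaking bond C2-O4. C10 stands between C8 and C3.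

The structures of reactants and products were optimised once, at B3LYP-D3(BJ)/def2-SVP, and their harmonic frequencies come from that level too; the four reaction energies are computed at B3LYP-D3(BJ)/def2-SVP for the gas phase; two reaction energies within 1.0 kcal/mol of each other are too close to call; otherwise the more negative one is named as the lower; one definition serves both members: right-hand side less left-hand side, taken between the separate, relaxed molecules of the two sides; each free energy is that of ideal gases at 1 atm and 298.15 K; two product molecules have more free motion than the one reactant had, and only the free energy counts that gain of entropy.

The reaction energies in electronic energy are -53.5 kcal/mol (the hydrogen member) and -52.2 kcal/mol (the difluoromethyl member); the hydrogen member's reaction energy is the lower of the two, by 1.3 kcal/mol.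

In free energy the reaction energy of the hydrogen member is -66.2 kcal/mol and that of the difluoromethyl member -65.5 kcal/mol, 0.7 kcal/mol from each other: no lower member is named.

Run the difluoromethyl member's reaction forwards and the hydrogen member's backwards, on paper: the energy of that exchange is the difluoromethyl member's reaction energy less the hydrogen member's.

From electronic energy to free energy, -12.7 kcal/mol is the shift of the hydrogen member's reaction energy and -13.3 kcal/mol that of the difluoromethyl member's; the difference between the two changes by 0.6 kcal/mol, from +1.3 kcal/mol to +0.7 kcal/mol.

For this class the count runs over 326 pairs, which draw on 245 reactions: a pair's difference changes by a median of 0.4 kcal/mol, against 13.4 kcal/mol for a reaction energy alone, both as sizes; in eight pairs out of ten the change is 0.8 kcal/mol or less; a lower member can be named in electronic energy in 247 pairs: in free energy the same member is lower in 213, the other in none, and the call is too close in 34; this pair is part of that count.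

If a further pair from the class is to be judged, take the difference as it stands in electronic energy and use that value in free energy: eight pairs out of ten stay within 0.8 kcal/mol; the lower member stays the lower in 213 of 247 pairs that can be ranked; single reaction energies are shifted at least twice as much, 13.4 kcal/mol against 0.4 kcal/mol in the median; what is measured is the change of the kind of energy, not the error of the harmonic treatment.

Held against that rule, this pair's difference changes by 0.6 kcal/mol, within the rule's 0.8 kcal/mol; in electronic energy the lower reaction energy belongs to the hydrogen member; in free energy the call is too close.

How often such an estimate holds was counted on some computed cases of the class; for further cases it may hold less often.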